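`O=[c:6]1[o:5][n:8][c:4](-[c:7]2ccc(-c3ccccc3)nc2)[o:1]1>>O=[C:6]=[O:5].c1ccc(-c2cc[c:7]([N:8]=[C:4]=[O:1])cn2)cc1`

`O=[c:6]1[o:5][n:8][c:4](-[c:7]2ccc(-c3c(F)c(F)c(F)c(F)c3F)nc2)[o:1]1>>O=[C:6]=[O:5].Fc1c(F)c(F)c(-c2cc[c:7]([N:8]=[C:4]=[O:1])cn2)c(F)c1F`

Taken from left to right as drawn, the one reaction is a loss of carbon dioxide from a dioxazolone to an isocyanate (the Lossen type) and so is the other.

The single change between the two structures lies in the aryl group on the pyridine ring: the phenyl member carries a phenyl group there, with five hydrogen atoms on its ring, and the pentafluorophenyl member carries a pentafluorophenyl group, with five fluorine atoms in their place. On the left-hand side of each reaction stands one molecule, a five-membered ring of C6, O5, N8, C4 and O1, with a carbonyl oxygen on C6 and the pyridine ring attached through C7 to C4. On the right-hand side stand two molecules: carbon dioxide, made up of C6, O5 and the carbonyl oxygen, and an isocyanate, in which the chain N8, C4, O1 is attached to C7 of the pyridine ring. In both reactions the right-hand side has a C7-N8 bond that the left-hand side lacks. C7-C4, N8-O5 and C6-O1 are gone, so the five-membered ring is opened. C4-O1 rises to a double bond, and so does O5-C6. The changed group stands on none of these atoms and next to none of them. It is further off, on the pyridine carbon across the six-membered ring from C7, with two ring atoms between that carbon and C7 along either path round the ring. This is its place on each side: on the left-hand side C7 bears C4, and on the right-hand side C7 bears N8.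

What is compared throughout is the electronic reaction energy at B3LYP-D3(BJ)/def2-SVP; a reaction energy is, for both members, the difference between the separate, relaxed molecules of the two sides, left-hand side subtracted from right-hand side; the same structures, those optimised in the gas phase, are used in both media; two reaction energies within 1.0 kcal/mol of each other are too close to call; otherwise the more negative one is named as the lower.

In the gas phase the phenyl member shows a reaction energy of -41.3 kcal/mol, the pentafluorophenyl member one of -42.6 kcal/mol, so that the pentafluorophenyl member lies 1.3 kcal/mol lower.

Taken in a conductor-like polarizable continuum model of toluene, the reaction energy is -40.9 kcal/mol in the phenyl member's case and -42.1 kcal/mol in the pentafluorophenyl member's; the difference comes to 1.2 kcal/mol, and the lower value belongs to the pentafluorophenyl member.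

The difference, the pentafluorophenyl member's reaction energy less the phenyl member's, is itself a reaction energy: that of a formal exchange, the pentafluorophenyl member's reaction run forwards and the phenyl member's run backwards.

On going from the gas phase to the conductor-like model of toluene the reaction energy of the phenyl member shifts by +0.4 kcal/mol, the one of the pentafluorophenyl member by +0.5 kcal/mol; the difference reads -1.3 kcal/mol in the gas phase and -1.2 kcal/mol in the conductor-like model of toluene and so changes by 0.1 kcal/mol.

For 269 pairs from 190 reactions of the class, a reaction energy shifts by 0.6 kcal/mol in the median, a difference by 0.1 kcal/mol (sizes only); eight in ten differences change by 0.3 kcal/mol at most; ranking is possible in the gas phase for 104 pairs: in the conductor-like model of toluene the ranking comes out the same in 100, opposite in none, too close to call in 4; this pair is part of that count.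

In the case of one more pair from this class, no correction is applied: the difference in the gas phase is taken over in the conductor-like model of toluene, and eight times out of ten that misses by 0.3 kcal/mol or less; in 100 of the 104 ranked pairs the lower member stays the same; single reaction energies are shifted at least twice as much, 0.6 kcal/mol against 0.1 kcal/mol in the median; the accuracy of the continuum model is not what these counts test.

For this pair the rule is off by 0.1 kcal/mol, a miss within the 0.3 kcal/mol that covers eight pairs in ten; in the gas phase as in the conductor-like model of toluene, the lower reaction energy belongs to the pentafluorophenyl member.

How often such an estimate holds was counted on some computed cases of the class; for further cases it may hold less often.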